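Exam question: follow the step `COC(=O)[C:3]#[N+:7][N-:1]C.c1ccc([N:4]=[C:8]=[S:6])cc1>>COC(=O)[c:3]1[n:7][n:1](C)/[c:8](=[N:4]\c2ccccc2)[s:6]1` along its path from the reactant end to the product end, and state which bonds change, where the transition state lies and in what order the bonds move.

Answer: in the nitrile imine `C[N-:1][N+:7]#[C:3]C(=O)OC`, C3 carries the ester group and is joined to N7 by a triple bond. N7 bears a formal positive charge and is bonded to N1, which bears a formal negative charge and a methyl group. In the isothiocyanate `[S:6]=[C:8]=[N:4]c1ccccc1`, C8 stands between S6 and N4 with a double bond to each, and N4 carries the phenyl group. The reacting ends of the nitrile imine are therefore C3 and N1, and the two atoms they meet in the isothiocyanate are S6 and C8. As drawn, two bonds form: C3-S6 forms at the carbon with the ester group, and N1-C8 forms at the nitrogen with the methyl group. The product `COC(=O)[c:3]1[n:7][n:1](C)/[c:8](=[N:4]\c2ccccc2)[s:6]1` holds a ring of C3, N7, N1, C8 and S6, with N4 and its phenyl group attached to C8 outside that ring. The step drawn here, read from left to right, is a 1,3-dipolar cycloaddition of a nitrile imine to an isothiocyanate.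

For the path, unless something else is named, an energy here is an electronic energy at B3LYP-D3(BJ)/def2-SVP in the gas phase, and a barrier is counted from the complex of the two partners. For the new bonds, the bond orders are of Wiberg's kind, in the IAO basis. The atoms to watch are C3 and S6 on the one side and N1 and C8 on the other. In the calculation, at 24% of the stretch of the path in which the bonds change the electronic energy at B3LYP-D3(BJ)/def2-SVP in the gas phase is 9.4 kcal/mol above the complex of the two partners, with C3-S6 at 2.35 Å (bond order 0.31), N1-C8 at 2.70 Å (0.09).

Where does the transition state lie? The transition state comes at 30% of the stretch of the path in which the bonds change. Early or late is judged here by the bond orders: on average the two forming bonds have come 23% of their way at the transition state (early under 40%, late over 60%), which makes it early; the place on the way, in per cent of the stretch, is a second measure. How high is the barrier? The calculation gives a 9.7 kcal/mol barrier at B3LYP-D3(BJ)/def2-SVP in the gas phase, in electronic energy, above the complex of the two partners. Right beside it stands a 12.7 kcal/mol barrier at ωB97M-V/def2-TZVP//B3LYP-D3(BJ)/def2-SVP in the gas phase, in electronic energy, above the complex of the two partners.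

Do C3-S6 and N1-C8 change together or one after the other? Along the path N1-C8 lags behind C3-S6. Where does each of C3-S6 and N1-C8 reach the midpoint of its change? C3-S6 reaches half of its change at 39% of the stretch of the path in which the bonds change, and N1-C8 reaches half of its change at 72% of that stretch. Which of the two has come further at the transition state? C3-S6 is further along than N1-C8 at the transition state. Along the path the bonds change in one stage.

Next, the same four atoms C3, S6, N1 and C8 come up again. Along the path, at 75% of the stretch of the path in which the bonds change the electronic energy at B3LYP-D3(BJ)/def2-SVP in the gas phase is 9.7 kcal/mol below the complex of the two partners, with C3-S6 at 1.83 Å (bond order 0.94), N1-C8 at 1.98 Å (0.58). The point at 75% of that stretch is not the path's end: its energy stands 38.0 kcal/mol above the minimum at the product end of the path. The step has a reaction energy of -47.7 kcal/mol at B3LYP-D3(BJ)/def2-SVP in the gas phase, in electronic energy, between the minima at the two ends of the path.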